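On the board we have `CC(=O)[N-:6][N+:8](C)=[CH2:2].c1cc([C:5]#[CH:3])ccn1>>CC(=O)[N:6]1[N:8](C)[CH2:2][C:5](c2ccncc2)=[CH:3]1`. N6 carries the acetyl group and a formal negative charge. Its neighbour N8 carries a methyl group, a formal positive charge and the methylene carbon C2. On the alkyne, the pyridine ring sits on C5, while C3 bears only a hydrogen. Two new bonds must form, C2-C5 and N6-C3, so a ring of five members closes. Reading across the arrow, C2-N8 goes from drawn double to drawn single, and C5-C3 goes from drawn triple to drawn double.

As drawn, from left to right, this step is a 1,3-dipolar cycloaddition of an azomethine imine to an alkyne.

Let us begin with what the structures alone suggested to a forecaster. The forecaster reasoned that the acetyl group would spread the negative charge of the dipole and damp its reactivity. It thought that the pyridine ring would help the attack by lowering the acceptor orbital of the alkyne. The forecaster concluded that the barrier would stay above that of a dipole with no such group. It expected a strongly downhill reaction because two pi bonds would become two sigma bonds and the charge separation would be quenched.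

Now we need a convention on the board: here the level is ωB97M-V/def2-TZVP//B3LYP-D3(BJ)/def2-SVP in the gas phase, energies are told in electronic energy and a barrier is measured from the separated molecules, save where something else is named. For the bare electronic climb, the calculation gives an 11.7 kcal/mol barrier above the separated molecules, in electronic energy at ωB97M-V/def2-TZVP//B3LYP-D3(BJ)/def2-SVP in the gas phase. As to the height of this climb, the blind forecast of 18.0 kcal/mol for the barrier in electronic energy above the separated molecules at ωB97M-V/def2-TZVP//B3LYP-D3(BJ)/def2-SVP in the gas phase turned out 6.3 kcal/mol too high.

Let us walk through the kinds of energy, one rung at a time. The next rung holds a 12.6 kcal/mol barrier above the separated molecules, in electronic energy with zero-point energy at ωB97M-V/def2-TZVP//B3LYP-D3(BJ)/def2-SVP in the gas phase. Enthalpy comes after it, with a 12.4 kcal/mol barrier above the separated molecules, in enthalpy at ωB97M-V/def2-TZVP//B3LYP-D3(BJ)/def2-SVP in the gas phase. Free energy brings us to a 24.8 kcal/mol barrier above the separated molecules, in free energy (harmonic, 1 atm) at ωB97M-V/def2-TZVP//B3LYP-D3(BJ)/def2-SVP in the gas phase.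

We should pause on the soft vibrations. The treatment of low modes after Grimme places each vibration's entropy between that of a harmonic oscillator and that of a free rotor, the softer the vibration the closer to the rotor, while zero-point energy and enthalpy stay harmonic. With that treatment we write down a 25.7 kcal/mol barrier above the separated molecules, in free energy (low modes after Grimme, 1 atm) at ωB97M-V/def2-TZVP//B3LYP-D3(BJ)/def2-SVP in the gas phase.

Then comes the standard state. The harmonic column now reads a 22.9 kcal/mol barrier above the separated molecules, in free energy (harmonic, 1 M) at ωB97M-V/def2-TZVP//B3LYP-D3(BJ)/def2-SVP in the gas phase. The Grimme column reads a 23.9 kcal/mol barrier above the separated molecules, in free energy (low modes after Grimme, 1 M) at ωB97M-V/def2-TZVP//B3LYP-D3(BJ)/def2-SVP in the gas phase.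

Up to here we have counted from the separated molecules. The two partners also form a complex, and that minimum is a starting point of its own. Counting from it, we write a 12.4 kcal/mol barrier above the complex of the two partners, in electronic energy at ωB97M-V/def2-TZVP//B3LYP-D3(BJ)/def2-SVP in the gas phase. In free energy the same start gives a 16.7 kcal/mol barrier above the complex of the two partners, in free energy (harmonic, 1 M) at ωB97M-V/def2-TZVP//B3LYP-D3(BJ)/def2-SVP in the gas phase.

Where does the step lead? The path ends with a reaction energy of -61.6 kcal/mol between the minima at the two ends of the path, in electronic energy at ωB97M-V/def2-TZVP//B3LYP-D3(BJ)/def2-SVP in the gas phase. The geometry method gives a reaction energy of -62.7 kcal/mol between the minima at the two ends of the path, in electronic energy at B3LYP-D3(BJ)/def2-SVP in the gas phase. The relaxed molecules give a reaction energy of -65.0 kcal/mol between the separate, relaxed molecules of the two sides, in electronic energy at ωB97M-V/def2-TZVP//B3LYP-D3(BJ)/def2-SVP in the gas phase. The blind forecast of -48.0 kcal/mol for the reaction energy in electronic energy between the separate, relaxed molecules of the two sides at ωB97M-V/def2-TZVP//B3LYP-D3(BJ)/def2-SVP in the gas phase turned out 17.0 kcal/mol too high.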